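`Br[c:6]1[n:9][n:1][cH:3][n:11][n:2]1.CO[C:4]#[CH:5]>>CO[C:4]1=[CH:5][C@@H:3]2[N:1]=[N:9][C@@:6]1(Br)[N:2]=[N:11]2`

`Br[c:6]1[n:9][n:1][cH:3][n:11][n:2]1.[CH:4]#[CH:5]>>Br[C@@:6]12[N:9]=[N:1][C@@H:3]([N:11]=[N:2]1)[CH:5]=[CH:4]2`

Taken from left to right as drawn, each of the two reactions is a Diels-Alder reaction of an azine with an alkyne.

The two reactions differ at a single position: C4 of the alkyne carries a methoxy group in the methoxy member and a hydrogen atom in the hydrogen member. On the left-hand side of each stand two separate molecules: the alkyne with its triple bond C4-C5, and a six-membered ring of four nitrogen atoms and two carbon atoms, in which C6 bears bromine and C3 bears hydrogen. On the right-hand side stands one bicyclic molecule. Two bonds form, C6-C4 and C3-C5, and these are the bonds that the left-hand side lacks. No bond breaks outright. C4-C5 is a double bond on the right-hand side. In the former ring, C6-N2, C6-N9, N11-C3 and N1-C3 are single bonds, while N2-N11 and N9-N1 are double bonds. C6 and C3 are now joined by three bridges of two atoms each: C4-C5, N9-N1 and N2-N11. The changed group stands on C4 on both sides, directly on an atom whose bonds change: on the left-hand side at one end of the triple bond, on the right-hand side at one end of the C4-C5 double bond, with C6 as its new neighbour.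

A difference of 1.0 kcal/mol or less is too close to call; above that, the lower reaction energy is the more negative or less positive one; reactants and products keep the structures optimised at B3LYP-D3(BJ)/def2-SVP, where their harmonic frequencies are computed as well; right-hand side less left-hand side, taken between the separate, relaxed molecules of the two sides: that is either member's reaction energy; only the kind of energy changes; level and medium stay B3LYP-D3(BJ)/def2-SVP and the gas phase; a molecule's zero-point-corrected energy takes in, beside the electronic energy, the energy that its harmonic vibrations keep at absolute zero.

The methoxy member's reaction energy in electronic energy amounts to -46.9 kcal/mol, the hydrogen member's to -41.7 kcal/mol; the two differ by 5.2 kcal/mol, with the methoxy member the lower.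

For the reaction energy in the zero-point-corrected energy the calculation returns -43.5 kcal/mol for the methoxy member and -37.9 kcal/mol for the hydrogen member; the two differ by 5.6 kcal/mol, with the methoxy member the lower.

The difference, the hydrogen member's reaction energy less the methoxy member's, is what a formal exchange would cost or give: the hydrogen member's reaction forwards together with the methoxy member's backwards.

As the kind of energy changes, the methoxy member's reaction energy shifts by +3.4 kcal/mol, the hydrogen member's by +3.8 kcal/mol; the difference was +5.2 kcal/mol and becomes +5.6 kcal/mol: a change of 0.4 kcal/mol.

For 100 counted pairs from 84 reactions of the class, a reaction energy shifts by 3.5 kcal/mol in the median, a difference by 0.3 kcal/mol (sizes only); eight in ten differences change by 0.5 kcal/mol at most; 82 pairs can be ranked in electronic energy, and in the zero-point-corrected energy the ranking is unchanged in 75, reversed in none and lost, as too close, in 7; this pair was itself counted for the class.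

On a further pair from this class, take the difference in the zero-point-corrected energy to be its value in electronic energy: within 0.5 kcal/mol of that value eight times out of ten; the lower member stays the lower in 75 of 82 pairs that can be ranked; single reaction energies are shifted at least twice as much, 3.5 kcal/mol against 0.3 kcal/mol in the median; what is measured is the change of the kind of energy, not the error of the harmonic treatment.

This pair: a change of 0.4 kcal/mol in the difference, within the 0.5 kcal/mol that covers eight pairs in ten; and the methoxy member keeps the lower reaction energy from electronic energy to the zero-point-corrected energy.

How often such an estimate holds was counted on some computed cases of the class; for further cases it may hold less often.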